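The fluoro member, as drawn: `F[C:6]([CH:2]=[CH2:1])=[CH2:8].O=C1N(C2CC2)C(=O)[CH:3]=[CH:5]1>>O=C1N(C2CC2)C(=O)[C@H:3]2[CH2:8][C:6](F)=[CH:2][CH2:1][C@@H:5]12`. The methyl member, as drawn: `C[C:6]([CH:2]=[CH2:1])=[CH2:8].O=C1N(C2CC2)C(=O)[CH:3]=[CH:5]1>>C[C:6]1=[CH:2][CH2:1][C@@H:5]2C(=O)N(C3CC3)C(=O)[C@@H:3]2[CH2:8]1`. The two reactions shown share their class: either one, taken from left to right as drawn, is a Diels-Alder reaction.

Same in both: one molecule on the left-hand side. It is a five-membered ring of one nitrogen and four carbons, with two carbonyl groups flanking the nitrogen, a cyclopropyl group on that nitrogen, and a double bond between C3 and C5. Its partner on the left-hand side is a diene, the carbon chain C1, C2, C6, C8, with double bonds between C1 and C2 and between C6 and C8. Each left-hand side is two separate molecules; each right-hand side is one molecule with two fused rings, the five-membered ring and a new six-membered ring of C1, C2, C6, C8, C3 and C5.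

The right-hand side has two bonds that the left-hand side lacks: C1-C5 forms and C8-C3 forms. Three double bonds are gone: C1-C2, C6-C8 and C5-C3 each drop to a single bond. C2-C6 rises to a double bond.

The one group that changes sits on C6: a fluorine atom in the fluoro member, a methyl group in the methyl member. On the left-hand side, C6 is an inner carbon of the diene, bonded to C2 and C8. On the right-hand side, the group stands on the same carbon, now a ring atom double-bonded to C2 and single-bonded to C8. C6 carries neither new bond itself; it is next to C8, an end of C8-C3.

At neither level is a structure relaxed again: reactants and products stand as optimised at B3LYP-D3(BJ)/def2-SVP; what is compared throughout is the electronic reaction energy in the gas phase; either member's reaction energy is a difference between the separate, relaxed molecules of the two sides: right-hand side less left-hand side; reaction energies are ranked with their signs, the more negative being the lower, and not ranked at 1.0 kcal/mol or less apart. At M06-2X/def2-TZVP the reaction energy of the fluoro member is -46.3 kcal/mol and that of the methyl member -47.6 kcal/mol: a difference of 1.3 kcal/mol, and the methyl member lies lower. The fluoro member has a reaction energy of -48.6 kcal/mol at ωB97M-V/def2-TZVP, the methyl member one of -49.9 kcal/mol; the two differ by 1.3 kcal/mol, with the methyl member the lower. On paper, the methyl member's reaction forwards and the fluoro member's backwards add up to an exchange, whose energy is the methyl member's reaction energy less the fluoro member's. As the level changes, the fluoro member's reaction energy shifts by -2.3 kcal/mol, the methyl member's by -2.3 kcal/mol; the difference is -1.3 kcal/mol both times: unchanged to the tenth. Within the class (3,579 counted pairs from 3,823 reactions), 0.2 kcal/mol is the median size of a difference's change, 2.6 kcal/mol that of a reaction energy's shift; in eight pairs out of ten the change is 0.4 kcal/mol or less; a lower member can be named at M06-2X/def2-TZVP in 2,149 pairs: at ωB97M-V/def2-TZVP the same member is lower in 2,058, the other in none, and the call is too close in 91; this pair was itself counted. Given a further pair from this class, the difference at M06-2X/def2-TZVP serves as the estimate at ωB97M-V/def2-TZVP, to within 0.4 kcal/mol eight times out of ten; the lower member stays the lower in 2,058 of 2,149 pairs that can be ranked; the 0.2 kcal/mol of a difference compares with 2.6 kcal/mol for a reaction energy on its own: at least double; the counts compare one setting with the other and give no verdict on either level. In this pair the difference is the same to the tenth at both settings, within the rule's 0.4 kcal/mol; at M06-2X/def2-TZVP as at ωB97M-V/def2-TZVP, the lower reaction energy belongs to the methyl member.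

How often such an estimate holds was counted on some computed cases of the class; for further cases it may hold less often.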